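The cyclopentyl member: `CO[C:8]1=[N:9][C@H:7](C2CCCC2)[CH2:3]1>>CO[C:8](/[N:9]=[CH:7]/C1CCCC1)=[CH2:3]`. The 1,3-dioxolan-2-yl member: `CO[C:8]1=[N:9][C@H:7](C2OCCO2)[CH2:3]1>>CO[C:8](/[N:9]=[CH:7]/C1OCCO1)=[CH2:3]`.

The two reactions shown share their class: either one, taken from left to right as drawn, is a four-electron ring opening of a 1-azetine.

Same in both reactions: a methoxy group on C8 and a hydrogen on C7. On the left-hand side of the cyclopentyl member and of the 1,3-dioxolan-2-yl member stands a four-membered ring of C3, C8, N9 and C7, with C3 as its methylene and the ring's double bond between C8 and N9. On the right-hand side stands an open chain running C3, C8, N9, C7, with a methylene end at C3. Bond changes, the same for both members: C3-C7 breaks. C3-C8 rises to a double bond. N9-C7 rises to a double bond. C8-N9 drops to a single bond. The one group that differs is the ring on C7. In the cyclopentyl member it is a five-membered carbon ring. In the 1,3-dioxolan-2-yl member it is a five-membered ring whose attached carbon carries two ring oxygens. Those oxygens are one atom removed from C7. On the left-hand side the group sits directly on a ring atom, C7, the end of the C3-C7 bond. On the right-hand side it sits directly on C7 again, now the chain-end carbon of the N9-C7 double bond.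

Lower means more negative or less positive, and a lower member is named only where the two differ by more than 1.0 kcal/mol; both reaction energies are defined alike: the difference between the reactant and the product, each at its lowest located minimum, with the left-hand side subtracted; the structures of reactants and products were optimised once, at B3LYP-D3(BJ)/def2-SVP, and both levels use them; only the level changes; the reaction energies stay electronic and in the gas phase.

The cyclopentyl member's reaction energy at B3LYP/def2-SVP amounts to -1.4 kcal/mol, the 1,3-dioxolan-2-yl member's to 4.0 kcal/mol; the cyclopentyl member's reaction energy is the lower of the two, by 5.4 kcal/mol.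

The reaction energies at B3LYP-D3(BJ)/def2-SVP are -1.4 kcal/mol (the cyclopentyl member) and 4.5 kcal/mol (the 1,3-dioxolan-2-yl member), so that the cyclopentyl member lies 5.9 kcal/mol lower.

The 1,3-dioxolan-2-yl member's reaction energy less the cyclopentyl member's equals the energy of an exchange on paper, in which the 1,3-dioxolan-2-yl member's reaction runs forwards and the cyclopentyl member's backwards.

On going from B3LYP/def2-SVP to B3LYP-D3(BJ)/def2-SVP the reaction energy of the cyclopentyl member shifts by 0.0 kcal/mol, the one of the 1,3-dioxolan-2-yl member by +0.5 kcal/mol; the difference reads +5.4 kcal/mol at B3LYP/def2-SVP and +5.9 kcal/mol at B3LYP-D3(BJ)/def2-SVP and so changes by 0.5 kcal/mol.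

Within the class (399 counted pairs from 336 reactions), a pair's difference changes by a median of 0.3 kcal/mol, against 1.0 kcal/mol for a reaction energy alone, both as sizes; in eight pairs out of ten the change is 0.7 kcal/mol or less; a lower member can be named at B3LYP/def2-SVP in 312 pairs: at B3LYP-D3(BJ)/def2-SVP the same member is lower in 297, the other in 1, and the call is too close in 14; this pair is part of that count.

Given a further pair from this class, the difference at B3LYP-D3(BJ)/def2-SVP can be put equal to the one at B3LYP/def2-SVP, a rule that is off by 0.7 kcal/mol or less eight times out of ten; the lower member stays the lower in 297 of 312 pairs that can be ranked; the 0.3 kcal/mol of a difference compares with 1.0 kcal/mol for a reaction energy on its own: at least double; whether either level is right in itself, these counts do not say.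

For this pair the rule is off by 0.5 kcal/mol, a miss within the 0.7 kcal/mol that covers eight pairs in ten; at B3LYP/def2-SVP as at B3LYP-D3(BJ)/def2-SVP, the lower reaction energy belongs to the cyclopentyl member.

How often such an estimate holds was counted on some computed cases of the class; for further cases it may hold less often.

On the same geometries the more reliable ωB97M-V/def2-TZVP gives reaction energies of +4.4 kcal/mol for the cyclopentyl member and +9.1 kcal/mol for the 1,3-dioxolan-2-yl member. In electronic energy the step for the cyclopentyl member is therefore uphill, not downhill.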